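What sits on the reacting atoms? Here is the step as drawn: `C1([CH2:4]ONC(=O)N=1)NC(c1ccccc1)c1ccccc1.c12C([N:8]([O:9])C(=O)c1cccc2)=O>>N1=C([CH:4]ONC1=O)NC(c1ccccc1)c1ccccc1.c1cccc2c1C(=O)[N:8](C2=O)[OH:9]`. In the substrate, C4 is a ring carbon with two hydrogens, H4 among them. C4 is bonded to the ring oxygen and to the ring carbon that carries the carbon-nitrogen double bond. That same carbon bears an exocyclic amino nitrogen, whose substituent is a carbon with two phenyl rings. In the phthalimide oxyl, O9 sits on N8, and N8 is bonded to two carbonyl carbons. The H4-O9 bond forms and the C4-H4 bond breaks.

The reaction is a hydrogen atom transfer to the phthalimide N-oxyl radical.

What could be said of this from the drawings alone? The forecaster had the structures, the bonds that change, the method and the questions, but no number. From the structures one would expect the electrophilic O9 to draw electron density from the C4-H4 bond. The forecaster reasoned that the lone pair of the ring oxygen could donate into the developing radical centre at C4, and that the neighbouring carbon-nitrogen double bond could delocalise the spin onto nitrogen. The forecaster argued that this delocalisation should develop only partly at the saddle point. The forecaster concluded that a real barrier should remain, because the hydrogen must move between two heavy atoms. The forecaster assumed that the stretched C4-H4 distance should exceed the forming H4-O9 distance, because a carbon-hydrogen bond should be naturally longer than an oxygen-hydrogen bond.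

So what must be measured first? The two distances to H4 at the saddle. The optimised structure has 1.29 Å for H4-O9 and 1.28 Å for C4-H4 at the saddle. Beside these stand a C4-H4 distance of 1.09 Å at the reactant end of the path and an H4-O9 distance of 0.97 Å at the end of the path.

The blind guess of 1.24 Å for H4-O9 at the transition state is 0.05 Å shorter than the calculated value. For the bond to carbon, the forecast of 1.28 Å for C4-H4 is exactly the calculated value.

And the bond behind the receiving oxygen? Across the three structures, N8-O9 shows an N8-O9 separation of 1.25 Å at the reactant end, an N8-O9 distance of 1.32 Å at the saddle and an N8-O9 distance of 1.37 Å at the end of the path.

How high is the step? Barriers count from the two partners' complex, as gas-phase free energy (low modes after Grimme, at 298 K and 1 atm).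

Energies and coordinates were produced by a neural network potential, OrbMol v2. The potential was built to copy ωB97M-V/def2-TZVPD. Each electronic energy includes a correction from a small network taught on related steps at the potential's target DFT level.

The calculation arrives at an activation barrier of 23.1 kcal/mol. The blind forecast of 13.0 kcal/mol for the barrier lies 10.1 kcal/mol under the calculated value. The barrier counts from one conformer and arrangement of the partners, and a lower one is not ruled out.

Where does the step finish? Its balance is an energy change of 8.7 kcal/mol from the first minimum to the last, the products staying together as one complex. Not drawn is a hydrogen bond at all three points, from a hydrogen on nitrogen that stays on its atom to a carbonyl oxygen (two bonds from N8). Thermal terms stem from the uncorrected potential.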